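In `C[C:9](=[CH2:6])[O:4][CH2:5]/[CH:7]=[CH:8]/c1cccc([N+](=O)[O-])c1>>C[C:9]([CH2:6][C@@H:8](c1cccc([N+](=O)[O-])c1)[CH:7]=[CH2:5])=[O:4]`, C9 carries a methyl group, is double-bonded to C6 and is single-bonded to O4; O4 is bonded to C5, C5 to C7, C7 is double-bonded to C8, and C8 carries an aryl ring with a nitro group in the meta position. As drawn, from left to right, this step is a Claisen-type [3,3]-sigmatropic rearrangement of an allyl vinyl or allyl aryl ether, sulfide or amine. From the two sides of the drawing, C6-C8 forms and O4-C5 breaks, while C9-O4 rises to a double bond, C5-C7 rises to a double bond, C6-C9 drops to a single bond and C7-C8 drops to a single bond. In the calculation, the reacting atoms at the transition state form a ring of six atoms, a chair.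

From the structures one would expect the methyl group to make the new carbonyl a ketone and the product somewhat more stable. That methyl group should also lend a little electron density to C6 and mildly ease bond formation. The forecaster reasoned that the conjugation of the aryl ring with C7-C8 would be lost in the product. This loss should eat into the energy released by the new carbonyl, leaving the reaction downhill but less so than for the unsubstituted parent. At the saddle point the aryl ring should still partly delocalize the character developing on C8. The forecaster judged that this would keep the barrier at or a bit below that of the parent. The meta nitro group was thought to do little.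

As for the numbers, the setting, unless another is named: electronic energy, ωB97M-V/def2-TZVP//B3LYP-D3(BJ)/def2-SVP, the gas phase, with a barrier measured from the reactant at its lowest located minimum. The calculation arrives at a 33.2 kcal/mol barrier at ωB97M-V/def2-TZVP//B3LYP-D3(BJ)/def2-SVP in the gas phase, in electronic energy, above the reactant at its lowest located minimum. The blind forecast of 27.0 kcal/mol for the barrier in electronic energy above the reactant at its lowest located minimum at ωB97M-V/def2-TZVP//B3LYP-D3(BJ)/def2-SVP in the gas phase lies 6.2 kcal/mol under the calculated value.

What that barrier means depends on the kind of energy quoted. The first correction yields a 31.8 kcal/mol barrier at ωB97M-V/def2-TZVP//B3LYP-D3(BJ)/def2-SVP in the gas phase, in electronic energy with zero-point energy, above the reactant at its lowest located minimum. The enthalpy of activation is the enthalpy difference between the transition state and the reactant: the electronic energy plus zero-point and thermal terms, with no entropy term. For this quantity the calculation reaches a 31.4 kcal/mol barrier at ωB97M-V/def2-TZVP//B3LYP-D3(BJ)/def2-SVP in the gas phase, in enthalpy, above the reactant at its lowest located minimum. Next in line comes a 33.0 kcal/mol barrier at ωB97M-V/def2-TZVP//B3LYP-D3(BJ)/def2-SVP in the gas phase, in free energy (harmonic, 1 atm), above the reactant at its lowest located minimum. The treatment of the low modes enters with a 32.5 kcal/mol barrier at ωB97M-V/def2-TZVP//B3LYP-D3(BJ)/def2-SVP in the gas phase, in free energy (low modes after Grimme, 1 atm), above the reactant at its lowest located minimum. The standard state is the remaining variable, and the calculation has a 33.0 kcal/mol barrier at ωB97M-V/def2-TZVP//B3LYP-D3(BJ)/def2-SVP in the gas phase, in free energy (harmonic, 1 M), above the reactant at its lowest located minimum beside a 32.5 kcal/mol barrier at ωB97M-V/def2-TZVP//B3LYP-D3(BJ)/def2-SVP in the gas phase, in free energy (low modes after Grimme, 1 M), above the reactant at its lowest located minimum.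

The count also has a second starting point, and from it the calculation gives a 29.0 kcal/mol barrier at ωB97M-V/def2-TZVP//B3LYP-D3(BJ)/def2-SVP in the gas phase, in electronic energy, above the minimum at the reactant end of the path.

The step leads to the ketone. It delivers a -17.4 kcal/mol reaction energy at ωB97M-V/def2-TZVP//B3LYP-D3(BJ)/def2-SVP in the gas phase, in electronic energy, between the reactant and the product, each at its lowest located minimum. The blind forecast of -16.0 kcal/mol for the reaction energy in electronic energy between the reactant and the product, each at its lowest located minimum at ωB97M-V/def2-TZVP//B3LYP-D3(BJ)/def2-SVP in the gas phase lies 1.4 kcal/mol over the calculated value and counts as a hit. The path shows a -19.0 kcal/mol reaction energy at ωB97M-V/def2-TZVP//B3LYP-D3(BJ)/def2-SVP in the gas phase, in electronic energy, between the minima at the two ends of the path. A second level gives a -16.3 kcal/mol reaction energy at B3LYP-D3(BJ)/def2-SVP in the gas phase, in electronic energy, between the minima at the two ends of the path.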